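Two groups sit on the ring's one carbon-carbon double bond, and the reaction as drawn is `CC(C)[C:2]1=[C:7](Cl)[CH2:8][N:5]=[N:9][CH2:3]1>>CC(C)[C:2]([C:7](Cl)=[CH2:8])=[CH2:3].[N:5]#[N:9]`. C2 carries the isopropyl group and C7 carries the chlorine. Each of these two carbons has a methylene neighbour in the ring: C3 is bonded to C2, and C8 is bonded to C7. Those methylene carbons are the ones attached to nitrogen, C3 to N9 and C8 to N5, and N9 and N5 are joined by a double bond. Walk around the ring and you meet C2, C7, C8, N5, N9, C3 and then C2 again: six atoms, with both substituents on the carbon-carbon double bond and nothing but hydrogen on the methylene carbons.

Now compare the two sides of the arrow atom by atom. On the right the two nitrogens stand as dinitrogen, a molecule with no carbon in it, so C8-N5 breaks and C3-N9 breaks. The ring is gone, and what remains of it is an open chain of four carbons in the order C8, C7, C2, C3. That chain has a double bond at each end: C8-C7 rises to a double bond and C2-C3 rises to a double bond. The old ring double bond is now the single bond between the two substituted carbons: C7-C2 drops to a single bond. N9-N5 rises to a triple bond. The chlorine stays on C7 and the isopropyl group stays on C2; neither group's own bonds change as drawn. One molecule goes in, two come out, and no reagent stands on either side of the arrow.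

How high is the barrier to this break-up? No structure was relaxed in a solvent: each number there rests on single points at the gas-phase geometries and is set against the gas phase; energies are electronic, at B3LYP-D3(BJ)/def2-SVP, the barrier counted from the minimum at the reactant end of the path; 0.5 kcal/mol or less counts as about the same. The calculation gives this break-up a barrier of 11.2 kcal/mol in the gas phase. Acetonitrile raises the barrier by 1.9 kcal/mol in the conductor-like model and raises it by 2.7 kcal/mol in SMD. Toluene raises the barrier by 1.0 kcal/mol in the conductor-like model and raises it by 1.6 kcal/mol in SMD. Acetonitrile leaves the barrier 0.9 kcal/mol above where toluene leaves it, both in the conductor-like model. The charges are IAO charges. The labelled atoms are the drawn ring's C2, C7, C8, N5, N9 and C3: C8-N5 and C3-N9 break, C8-C7 and C2-C3 rise to double bonds, N9-N5 rises to a triple bond and C7-C2 drops to a single bond. At the transition state the labelled atoms bear about as much charge, signs aside, as at the reactant end of the path. Take 100 steps computed alike whose labelled atoms bear about as much charge, signs aside, at the transition state: acetonitrile in the conductor-like model lowers the barrier in 55 of them, leaves it about the same in 33 and raises it in 12; this step is among the 12 with the higher barrier; in SMD acetonitrile raises this step's barrier.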